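As drawn, the reactant `C[C:5](C)=[CH:6][NH:9][CH:1]=O` is a formamide whose nitrogen N9 carries one hydrogen, the formyl carbon C1 and the alkene carbon C6. C6 bears a single hydrogen and is doubly bonded to C5, and C5 holds two methyl groups. In the product `[H]/[N:9]=[CH:6]\[C:5](C)(C)[CH:1]=O` the formyl group stands on C5, which is now bonded to four carbon atoms, and N9 keeps its hydrogen. The formyl group therefore passes from nitrogen to carbon: N9-C1 breaks and C5-C1 forms. In the same step N9-C6 rises to a double bond and C5-C6 drops to a single bond. C1 is bonded to N9 at one end of the step and to C5 at the other, with C6 lying between these two atoms. At the saddle point the reacting atoms C1, N9, C6 and C5 form a ring of four atoms.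

How high is the barrier for such a shift of a formyl group, and how does the product compare in energy with the reactant? A further question is what the number becomes when other levels are applied as single points to the optimised saddle point and minima. The convention comes before any value: the level is B3LYP-D3(BJ)/def2-SVP in the gas phase and the energies are given in electronic energy, unless something else is named; a barrier is counted from the minimum at the reactant end of the path.

With the geometry's own level the step has a barrier of 75.5 kcal/mol in electronic energy above the minimum at the reactant end of the path at B3LYP-D3(BJ)/def2-SVP in the gas phase. For the two end points the calculation gives a reaction energy in electronic energy between the minima at the two ends of the path at B3LYP-D3(BJ)/def2-SVP in the gas phase that comes to 17.4 kcal/mol.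

The next level carries the same basis set and has no dispersion term. Here the step shows a barrier of 76.9 kcal/mol in electronic energy above the minimum at the reactant end of the path at B3LYP/def2-SVP//B3LYP-D3(BJ)/def2-SVP in the gas phase. As for the shift, set against B3LYP-D3(BJ)/def2-SVP, B3LYP/def2-SVP//B3LYP-D3(BJ)/def2-SVP raises the barrier, counted from the minimum at the reactant end of the path, by 1.4 kcal/mol, both in electronic energy in the gas phase. The end points are separated by a reaction energy in electronic energy between the minima at the two ends of the path at B3LYP/def2-SVP//B3LYP-D3(BJ)/def2-SVP in the gas phase that comes to 19.0 kcal/mol.

The remaining level differs in both its functional and its basis set. For the formyl shift it yields a barrier of 74.8 kcal/mol in electronic energy above the minimum at the reactant end of the path at M06-2X/def2-TZVP//B3LYP-D3(BJ)/def2-SVP in the gas phase. The end points are then separated by a reaction energy in electronic energy between the minima at the two ends of the path at M06-2X/def2-TZVP//B3LYP-D3(BJ)/def2-SVP in the gas phase that comes to 15.4 kcal/mol. For the barrier, set against B3LYP-D3(BJ)/def2-SVP, M06-2X/def2-TZVP//B3LYP-D3(BJ)/def2-SVP moves the barrier, counted from the minimum at the reactant end of the path, by 0.8 kcal/mol, which counts as about the same, both in electronic energy in the gas phase.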